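Which bonds have to be made and broken in `CCC[CH-:4][S+:5](CC)[CH2:7][CH3:2]>>CCC[CH2:4][S:5]CC.[CH2:7]=[CH2:2]`? H2-C4 forms, H2-C2 breaks and C7-S5 breaks. As drawn, from left to right, this step is an alpha',beta elimination of a free sulfonium ylide over five centres, the ylide carbon taking the beta hydrogen, giving an alkene and a sulfide. What is the reactant? It is a neutral molecule with two formal charges: C4 carries the minus charge and S5 the plus charge, and these two atoms are bonded to each other. What sits at C4? A propyl chain and one hydrogen, besides S5. What sits at S5? Three carbons: C4, the ethyl group made of C7 and C2, and a second ethyl group. C7 is the methylene end bonded to S5, and C2 is the methyl end, which carries H2 and two other hydrogens. The new molecules are butyl ethyl sulfide, whose C4 now bears two hydrogens and whose neutral S5 bears two carbons, and ethene, where C2-C7 rises to a double bond. Harmonic frequencies, geometries and energies all come from B3LYP-D3(BJ)/def2-SVP, gas phase; both barriers are heights above the reactant at its lowest located minimum; throughout this class one molecule passes through the saddle point. Zero-point energy is what a molecule's vibrations keep at absolute zero; a barrier takes in its change from starting point to saddle point. This step's correction, -2.1 kcal/mol, is the barrier with zero-point energy, 9.1 kcal/mol, less the electronic barrier, 11.2 kcal/mol. Counted over 62 of the class's steps, the correction has a median of -2.2 kcal/mol; the middle four fifths reach from -2.4 kcal/mol to -1.9 kcal/mol; the step told here lies inside that range. On a further step of the class take 2.2 kcal/mol off the electronic barrier and keep a margin of 0.3 kcal/mol: that held in at least four of five counted steps. Tried on this step: 11.2 kcal/mol with 2.2 kcal/mol taken off comes to 9.0 kcal/mol; the calculation gives 9.1 kcal/mol: 0.1 kcal/mol off, inside the margin. On the same geometries the more reliable ωB97M-V/def2-TZVP gives this step an electronic barrier of 20.2 kcal/mol.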